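A: Start with `C#[C:5][CH2:2][C@H:7](N)[C:6](C)=O` as drawn. C7 carries the amino group and sits between the methylene C2 and the carbonyl carbon C6, which also bears a methyl group. C2 is joined to C5, the inner carbon of a terminal alkyne.

B: And the products are `N[CH:7]=[CH2:2]` and `C#[C:5][C:6](C)=O`. Which bonds must change to get there?

A: C6-C5 forms. C7-C6 breaks and C2-C5 breaks. C7-C2 rises to a double bond. No hydrogen changes place. The reacting atoms C5, C2, C7 and C6 form a ring of four atoms at the transition state.

B: What would one say from the drawing alone?

A: The forecaster reasoned that a shift of a carbon group across four centres should cost a great deal of energy. It reasoned that an alkynyl group could bridge C2 and C6 through its triple bond, and that this should ease the migration. The forecaster thought the lone pair of the amino group would feed into the emerging double bond as C7-C6 loosens. The forecaster concluded that the barrier would be high but not extreme.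

B: And the sequence of events?

A: The forecaster expected the alkynyl transfer to lead, with C2-C5 stretching while C5 takes hold of C6. It expected C7-C6 to give way only once that bridge stood, so that C2-C5 would change before C7-C6. The forecaster pictured two stages within a single barrier, transfer and then cleavage. It reasoned that bridging and fragmentation would both be partly developed at the saddle point, so that the transition state would be central.

B: Then let us walk the path. What are the conventions?

A: For the energies, barriers are counted from the minimum at the reactant end of the path; unless something else is named they are given in electronic energy, in the gas phase, at B3LYP-D3(BJ)/def2-SVP. For the bonding, the bond orders are of Wiberg's kind, in the IAO basis.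

B: Where do the four carbons stand near the start of the stretch?

A: Look at the gap between C5 and C6 and at the two bonds that are to go: at 4% of the stretch of the path in which the bonds change the electronic energy at B3LYP-D3(BJ)/def2-SVP in the gas phase is 33.0 kcal/mol above the minimum at the reactant end of the path, with C6-C5 at 2.11 Å (bond order 0.11), C7-C6 at 1.56 Å (0.91), C2-C5 at 1.52 Å (1.01).

B: Next I want the position of the saddle point.

A: In the calculation, the transition state lies at 48% of the stretch of the path in which the bonds change. On that point, the blind forecast that the transition state would be central holds: judged by how far the bond changes have come, the transition state is central.

B: How high is it there?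

A: The path's summit corresponds to a barrier of 86.0 kcal/mol in electronic energy above the minimum at the reactant end of the path at B3LYP-D3(BJ)/def2-SVP in the gas phase. A single-point energy on the same geometries yields a barrier of 92.0 kcal/mol in electronic energy above the minimum at the reactant end of the path at ωB97M-V/def2-TZVP//B3LYP-D3(BJ)/def2-SVP in the gas phase. The blind forecast of 52.0 kcal/mol for the barrier in electronic energy above the minimum at the reactant end of the path at B3LYP-D3(BJ)/def2-SVP in the gas phase came out 34.0 kcal/mol too low.

B: Do the bonds go together or in turn?

A: For the new bond and the bond to the carbonyl carbon, along the path C6-C5 changes before C7-C6. Concerning the sequence, the blind forecast that C2-C5 would change before C7-C6 along the path stays open: the calculation does not settle it.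

B: And the profile as a whole?

A: As to its shape, the forecast that the path would run in two stages does not hold: the path has a single stage.

B: Finish at the product end. What is left between the two fragments?

A: Watch the same three distances once more: at 97% of the stretch of the path in which the bonds change the electronic energy at B3LYP-D3(BJ)/def2-SVP in the gas phase is 40.1 kcal/mol above the minimum at the reactant end of the path, with C6-C5 at 1.46 Å (bond order 1.01), C7-C6 at 2.37 Å (0.06), C2-C5 at 2.32 Å (0.07).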